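The bonds to be made and broken stand in `Clc1ccccc1[S@:6]([S:5][CH3:7])=[O:8]>>[CH2:7]=[S:5].Clc1ccccc1[S:6][OH:8]`: H7-O8 forms, while H7-C7 and S5-S6 break. As drawn, from left to right, this step is a syn elimination of a thiosulfinate over five centres, giving a thiocarbonyl compound and a sulfenic acid. The reactant, `[CH3:7][S:5][S@:6](=[O:8])c1ccccc1Cl`, carries an ortho-chlorophenyl group on S6, with the chlorine on the carbon next to the one bonded to S6. S6 is drawn as a stereocentre: it bears this aryl group, the doubly bonded O8 and S5. S5 links S6 to a methyl group, whose carbon is C7 and one of whose three hydrogens is H7. At the saddle point, H7, C7, S5, S6 and O8 form a ring of five atoms. C7-S5 rises to a double bond, and S6-O8 drops to a single bond. The products are `[CH2:7]=[S:5]`, whose S5 bears C7 alone, and `[OH:8][S:6]c1ccccc1Cl`, whose O8 bears the former H7 and whose S6 bears O8 and the aryl group. B3LYP-D3(BJ)/def2-SVP, gas phase, for energies, geometries and harmonic frequencies alike; in this class one molecule passes through the saddle point, and both barriers count from the reactant at its lowest located minimum. The zero-point energy is the vibrational energy left at absolute zero; the saddle point's share less the starting point's is added to the electronic barrier. For this step the calculation gives 17.5 kcal/mol in electronic energy and 14.1 kcal/mol with zero-point energy: its correction is -3.4 kcal/mol. 96 steps of the class are counted: their median correction is -3.5 kcal/mol, and four of five run from -3.9 kcal/mol to -3.3 kcal/mol; this step's correction lies inside that range. The class's lesson for a further step: electronic barrier less 3.5 kcal/mol for the barrier with zero-point energy; a margin of 0.4 kcal/mol covered at least four in five counted steps. On this step the rule predicts 14.0 kcal/mol, the calculation finds 14.1 kcal/mol, 0.1 kcal/mol away, inside the margin. The def2-SVP basis is too small for the bonds of oxidised sulfur. On the same geometries the more reliable ωB97M-V/def2-TZVP gives this step an electronic barrier of 28.4 kcal/mol.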